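The bonds to be made and broken are read off the reaction as drawn, `C[C:7](=[O:2])[CH:3]=[C:8]=[O:9].CS(=O)(=O)/[N:6]=[CH:5]/C>>CS(=O)(=O)[N:6]1[C:8](=[O:9])[CH:3]=[C:7](C)[O:2][C@@H:5]1C`. The step drawn here, read from left to right, is a [4+2] cycloaddition of an alpha-oxoketene with an imine to a 2,3-dihydro-1,3-oxazin-4-one. One reactant, `C[C:7](=[O:2])[CH:3]=[C:8]=[O:9]`, is a ketene: C8 is double-bonded to O9 and to C3, and C3, which bears one hydrogen, is joined to the ketone carbon C7, which carries a methyl group and a double bond to O2. The other reactant, `CS(=O)(=O)/[N:6]=[CH:5]/C`, is an imine: C5 carries a methyl group and one hydrogen and is double-bonded to N6, and N6 carries a methanesulfonyl group. Two bonds are new on the product side: O2-C5 and C8-N6. Both reactants are found whole in the single product, `CS(=O)(=O)[N:6]1[C:8](=[O:9])[CH:3]=[C:7](C)[O:2][C@@H:5]1C`, which holds a six-membered ring with one oxygen and one nitrogen in it. No connection between two atoms is gone. O2-C7 drops to a single bond, C3-C8 drops to a single bond and C5-N6 drops to a single bond; C7-C3 rises to a double bond. C5 is now bonded to O2 and N6 and, with its methyl group and hydrogen, is the one stereocentre as drawn. N6 is bonded to C5, C8 and sulfur. Electronic energies in the gas phase are used throughout; reaction energies are differences between the separate, relaxed molecules of the two sides; the geometries come from B3LYP-D3(BJ)/def2-SVP and stay the same at both levels. From B3LYP-D3(BJ)/def2-SVP to B3LYP-D3(BJ)/def2-TZVP this step's reaction energy goes from -40.0 kcal/mol to -28.9 kcal/mol; that is a shift of +11.1 kcal/mol. Within the class, over 40 counted steps, the median shift is +11.1 kcal/mol and eight of ten fall between +8.6 kcal/mol and +12.3 kcal/mol; among those counted, this step lies inside that span. For a further step of this class, add 11.1 kcal/mol to its reaction energy at B3LYP-D3(BJ)/def2-SVP to estimate the one at B3LYP-D3(BJ)/def2-TZVP, allowing 2.5 kcal/mol (how far that span reaches from its median); the margin tells how well the one level can stand in for the other in this class, not how accurate either is. Worked on this step, -40.0 kcal/mol plus 11.1 kcal/mol makes -28.9 kcal/mol: the value at B3LYP-D3(BJ)/def2-TZVP, to the tenth.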